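Start with what has to be made in `O=C(C(F)(F)F)[C:3]#[N+:6][S-:1].CO[C@H](C)[CH:4]=[O:9]>>CO[C@H](C)[C@H:4]1[C:3](C(=O)C(F)(F)F)=[N:6][S:1][O:9]1`: two bonds form, C3-C4 and S1-O9. In the drawing, C3-N6 goes from a triple to a double bond, and C4-O9 drops to a single bond. The step drawn here, read from left to right, is a 1,3-dipolar cycloaddition of a nitrile sulfide to a carbonyl group. This way round is computed here as a rival to the other one; whether partners of these two kinds take it in an experiment is not said here.

Now meet the two molecules: partner A is `O=C([C:3]#[N+:6][S-:1])C(F)(F)F`, which bears S1, C3 and N6, and partner B is `CO[C@H](C)[CH:4]=[O:9]`, which bears C4 and O9. What stands on the reacting atoms? C3 carries a carbonyl group, and that carbonyl carries a trifluoromethyl group. C4 is the aldehyde carbon, with its hydrogen and a neighbouring stereocentre that bears a methoxy and a methyl group. S1 is the terminal atom of its chain, with the formal negative charge, and N6 has the formal positive one.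

That leaves you with open questions. What do the new bonds look like at the transition state? Which partner gives electrons to which? What does it cost to bend each partner into shape? How high is the barrier, and where does the step end?

Go to the saddle point. The optimised structure has 1.96 Å for C3-C4 and 2.42 Å for S1-O9 at the transition state. And in the finished ring? There you find C3-C4 at 1.53 Å at the product end of the path and S1-O9 at 1.72 Å.

To see how far these bonds have come, you need a measure. Charges are IAO charges and bond orders are Wiberg bond orders in the IAO basis, at B3LYP-D3(BJ)/def2-SVP. The saddle point has C3-C4 with a bond order of 0.45 at the transition state and S1-O9 with a bond order of 0.28. Put as progress, C3-C4 stands at 46% of its change in bond order, and S1-O9 stands at 34% of its change in bond order. And the other two bonds? The same structure has C3-N6 with a bond order of 1.98 and C4-O9 with a bond order of 1.51. Where does that place the saddle point on the path? The transition state is central, and the path has a single stage.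

Which partner gives electrons? Compare the frontier orbitals: the gap from the HOMO of partner A to the LUMO of partner B at B3LYP-D3(BJ)/def2-SVP, 6.2 eV, is larger than the gap from the HOMO of partner B to the LUMO of partner A at B3LYP-D3(BJ)/def2-SVP, 3.5 eV. Now look at the two ends of the S1-O9 bond. At S1 you have 0.06 e on S1 at the reactant end of the path against 0.31 e on S1 at the transition state. At O9 you have -0.36 e on O9 at the reactant end of the path against -0.45 e on O9 at the transition state.

Now the energies. For what comes next, the level is ωB97M-V/def2-TZVP//B3LYP-D3(BJ)/def2-SVP in the gas phase and the energies are given in electronic energy, unless something else is named; a barrier is counted from the separated molecules. What does the bending cost? The electronic distortion energy of partner B at B3LYP-D3(BJ)/def2-SVP in the gas phase, 11.1 kcal/mol, is smaller than that of partner A, 23.4 kcal/mol. Once the bent partners meet, the calculation has an electronic interaction energy of -28.7 kcal/mol between the two distorted partners at the transition state at B3LYP-D3(BJ)/def2-SVP in the gas phase.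

How high is the step, then? You are looking at a 9.3 kcal/mol barrier in electronic energy above the separated molecules at ωB97M-V/def2-TZVP//B3LYP-D3(BJ)/def2-SVP in the gas phase. And where does it end? The step closes with a -37.8 kcal/mol reaction energy in electronic energy between the separate, relaxed molecules of the two sides at ωB97M-V/def2-TZVP//B3LYP-D3(BJ)/def2-SVP in the gas phase.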